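For the step `C#[C:6][CH2:4][OH:8].[H]/[N:1]=[CH:2]/C=C>>[O:8]=[CH2:4].C#[C:6][CH:2](C=C)[NH2:1]`, which bonds are made and broken, how high is the barrier, and what margin does a further step of its class call for?

In this step a carbon-carbon bond forms, a hydrogen-nitrogen bond forms, a carbon-carbon bond breaks, a hydrogen-oxygen bond breaks, a carbon-oxygen single bond becomes a double bond and a carbon-nitrogen double bond becomes a single bond; the steps of its class, steps that start from two molecules, taken from a public data set and computed anew, all share this pattern of bonds between the same elements. The sorting looks at the changing bonds and at which of them share an atom, at nothing beyond in the molecules; the members hold up to 10 non-hydrogen atoms.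

C6-C2 and H8-N1 have to be made, and C4-C6 and O8-H8 have to be broken, while C4-O8 rises to a double bond and C2-N1 drops to a single bond. The molecule carrying C4 is propargyl alcohol: C6 is the inner carbon of a terminal alkyne and is bonded to the methylene carbon C4, which bears the hydroxyl group of O8 and H8. The molecule carrying N1 is the imine of acrolein: N1 has one hydrogen of its own and a double bond to C2, and C2 bears one hydrogen and a vinyl group. At the saddle point the reacting atoms form a ring of six atoms, running C6, C4, O8, H8, N1, C2. The new bond C6-C2 joins the ethynyl group to the former imine carbon, which now bears that ethynyl group, the vinyl group, one hydrogen and the amino nitrogen. N1 is now an amino nitrogen with two hydrogens, the former H8 being one of them. C4 and O8 now make up formaldehyde, a molecule of its own, with C4 bearing two hydrogens and a double bond to O8.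

In this class two molecules meet at the saddle point; level, geometries and harmonic frequencies: B3LYP-D3(BJ)/def2-SVP; ideal gases, 298.15 K, 1 atm each; barriers count from the separated molecules. Three terms lead from the electronic barrier to the free energy of activation: zero-point energy, thermal enthalpy, and minus the temperature times the entropy, each as a change. This step's barrier: 33.6 kcal/mol in electronic energy, 45.3 kcal/mol in free energy; the correction is +11.7 kcal/mol. At the saddle point the two partners travel and tumble as one body; the free motion that is lost shows in the entropy term, +12.7 kcal/mol by itself. The class is counted over 129 steps: their median correction is +11.1 kcal/mol, and four in five of them fall between +9.9 kcal/mol and +12.4 kcal/mol; the step told here lies inside that range. The rule to carry over: electronic barrier plus 11.1 kcal/mol gives the barrier in free energy, within 1.3 kcal/mol for at least four in five counted steps. Here: 33.6 kcal/mol plus 11.1 kcal/mol makes 44.7 kcal/mol, against 45.3 kcal/mol computed: 0.6 kcal/mol apart, inside the margin. B3LYP-D3(BJ)/def2-SVP puts this step's electronic barrier too low: on the same geometries ωB97M-V/def2-TZVP gives 45.1 kcal/mol.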